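`CC[N-:5]/[N+:2](C)=[N:3]/C.C[C:8]#[CH:1]>>CC[N:5]1[N:2](C)[N:3](C)[CH:1]=[C:8]1C`

`CC[N-:5]/[N+:2](C)=[N:3]/C.Cl[C:8]#[CH:1]>>CC[N:5]1[N:2](C)[N:3](C)[CH:1]=[C:8]1Cl`

Each of the two reactions drawn here, read from left to right, is a 1,3-dipolar cycloaddition of an azimine to an alkyne.

The single change between the two structures lies on C8 of the alkyne: the methyl member carries a methyl group there, the chloro member a chlorine atom. The alkyne of the methyl member is propyne, that of the chloro member chloroethyne, and in each the other alkyne carbon, C1, bears hydrogen. The azimine is the same molecule in both reactions, a chain of three nitrogen atoms. Its terminal atom N5 bears an ethyl group and the formal negative charge; the central atom N2 bears a methyl group and the formal positive charge; the other terminal atom, N3, bears a methyl group and is doubly bonded to N2. Two bonds form in each reaction, N3-C1 and N5-C8, and none breaks as drawn. N3-N2 drops to a single bond, and the triple bond C1-C8 becomes a double bond. The varied group sits directly on a reacting atom, the carbon that takes the new bond from N5. Each product is an uncharged ring of five atoms, N5, N2, N3, C1 and C8, with the ethyl group on N5, methyl groups on N2 and N3, and hydrogen on C1.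

No lower barrier is named where the two lie within 1.0 kcal/mol; both members' barriers are counted from the separated molecules; no structure is optimised anew for either level: the geometries are those of B3LYP-D3(BJ)/def2-SVP; electronic energy and the gas phase apply to every barrier here.

At B3LYP-D3(BJ)/def2-SVP, the methyl member has a barrier of 23.6 kcal/mol and the chloro member one of 13.0 kcal/mol: the chloro member has the lower barrier, by 10.6 kcal/mol.

The methyl member's barrier stands at 26.6 kcal/mol and the chloro member's at 16.6 kcal/mol at B3LYP-D3(BJ)/def2-TZVP: the chloro member has the lower barrier, by 10.0 kcal/mol.

The barriers move by +3.0 kcal/mol for the methyl member and by +3.6 kcal/mol for the chloro member between B3LYP-D3(BJ)/def2-SVP and B3LYP-D3(BJ)/def2-TZVP: the gap (the chloro member's barrier less the methyl member's) goes from -10.6 kcal/mol to -10.0 kcal/mol and so moves by 0.6 kcal/mol.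

For the 532 pairs counted in this class, which 359 reactions make up, 5.1 kcal/mol is the median size of a barrier's move and 0.6 kcal/mol that of a gap's; eight of ten gaps move by 1.4 kcal/mol or less; of the 355 pairs whose gap is called at B3LYP-D3(BJ)/def2-SVP, the order at B3LYP-D3(BJ)/def2-TZVP is the same in 311, the reverse in none and too close to call in 44; the count takes in this pair too.

Should a further pair of this class come up, what the gap is at B3LYP-D3(BJ)/def2-SVP serves as the estimate at B3LYP-D3(BJ)/def2-TZVP, and eight of ten stay within 1.4 kcal/mol of that; against a gap's 0.6 kcal/mol, a barrier's own median move is 5.1 kcal/mol: twice as much or more; these numbers are on the change of level alone, not on how true either level is.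

The gap of this pair moves by 0.6 kcal/mol, which lies within the 1.4 kcal/mol that covers eight cases of ten; the pair's order holds: the chloro member has the lower barrier at B3LYP-D3(BJ)/def2-SVP and at B3LYP-D3(BJ)/def2-TZVP.

How often such an estimate holds was counted on some computed cases of the class; for further cases it may hold less often.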